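Take the two molecules as drawn, and look at what sits on the atoms that will react. Start with `Fc1ccc([C:9]#[N+:2][CH2-:8])cc1`. You see C9 bearing the fluorophenyl group, a triple bond from C9 to N2, and a formal positive charge on N2. Next to N2 stands C8, a methylene end with a formal negative charge. Now look at `c1coc(C[C:5]#[CH:1])n1`. Its triple bond joins C5 and C1. C5 carries a methylene bridge to the oxazole ring, and C1 carries a hydrogen.

What can these two do when they meet? C8 and C9 each bond to one carbon of the triple bond, and a ring closes. You have two ways of pairing them. On the path named substituted carbon at unsubstituted carbon, C9-C1 forms and C8-C5 forms: `Fc1ccc([C:9]#[N+:2][CH2-:8])cc1.c1coc(C[C:5]#[CH:1])n1>>Fc1ccc([C:9]2=[N:2][CH2:8][C:5](Cc3ncco3)=[CH:1]2)cc1`. On the path named substituted carbon at substituted carbon, C9-C5 forms and C8-C1 forms: `Fc1ccc([C:9]#[N+:2][CH2-:8])cc1.c1coc(C[C:5]#[CH:1])n1>>Fc1ccc([C:9]2=[N:2][CH2:8][CH:1]=[C:5]2Cc2ncco2)cc1`. The carbon that carries the bridge ends up bonded to C8 on the one path and to C9 on the other.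

Which pairing would you pick from the structures alone? The forecaster reasoned that C8 would be the nucleophilic end of the dipole and C9 the electrophilic end, which is probably mistaken, since in a nitrile ylide like this one the nucleophilic end is usually the nitrile carbon, C9. The forecaster thought, probably wrongly, that the empty orbital of the alkyne would be concentrated on C1; in such an alkyne it is usually shared fairly evenly between the two carbons. The forecaster reasoned that the alkyl-type group on C5 would make C1 the more electrophilic end of the triple bond, which is probably mistaken too, since such a group usually makes the terminal carbon the more nucleophilic end. On the forecaster's premises, C8 should pair with C1 and leave C9 to bond with C5. The forecaster argued that the rival pairing would then be a mismatch in both polarity and orbital size. The forecaster expected that the substituted carbon at substituted carbon path would have the lower barrier. The forecaster judged that the bias of the dipole would carry the gap, since the group on C5 would direct only weakly.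

Energies are given in electronic energy at ωB97M-V/def2-TZVP//B3LYP-D3(BJ)/def2-SVP in the gas phase, unless something else is named, and a barrier is counted from the separated molecules. On the order of the two paths, the blind forecast that the substituted carbon at substituted carbon path would have the lower barrier holds: the barrier in electronic energy above the separated molecules at ωB97M-V/def2-TZVP//B3LYP-D3(BJ)/def2-SVP in the gas phase on the substituted carbon at unsubstituted carbon path, 7.9 kcal/mol, is higher than that on the substituted carbon at substituted carbon path, 5.5 kcal/mol. The blind forecast of 2.0 kcal/mol for the gap by which the substituted carbon at substituted carbon path would lie below the other, both barriers taken in electronic energy above the separated molecules at ωB97M-V/def2-TZVP//B3LYP-D3(BJ)/def2-SVP in the gas phase, came out 0.4 kcal/mol too small, which counts as a hit. Set the two paths side by side, and the barrier in electronic energy above the separated molecules at ωB97M-V/def2-TZVP//B3LYP-D3(BJ)/def2-SVP in the gas phase of the substituted carbon at unsubstituted carbon path lies 2.4 kcal/mol above that of the substituted carbon at substituted carbon path. The substituted carbon at substituted carbon path is favoured over the substituted carbon at unsubstituted carbon path, of the paths computed.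

What do the two transition states look like? The bond orders are of Wiberg's kind, in the IAO basis and the charges are IAO charges, at B3LYP-D3(BJ)/def2-SVP. The transition state is early in both paths. Begin with the new bonds: C9-C5 at the transition state of the substituted carbon at substituted carbon path, 2.50 Å, is longer than C8-C1, 2.42 Å. How far have those two come? C8-C1 and C9-C5 are about equally far along at the transition state of the substituted carbon at substituted carbon path. Now the rival contacts: C9-C1 at the transition state of the substituted carbon at unsubstituted carbon path, 2.46 Å, and C8-C5, 2.49 Å, are about the same. As for their progress, C8-C5 and C9-C1 are about equally far along at the transition state of the substituted carbon at unsubstituted carbon path.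

What about the charges? The two paths are about the same in the charge on C9 and the charge on C8, all at the transition state. Turn then to the two carbons of the triple bond. The optimised saddle point has C1 with a charge of -0.25 e at the transition state of the substituted carbon at substituted carbon path and C5 with a charge of -0.05 e. Its rival has C1 with a charge of -0.23 e at the transition state of the substituted carbon at unsubstituted carbon path and C5 with a charge of -0.08 e.

And the products? The reaction energy in electronic energy between the separate, relaxed molecules of the two sides at ωB97M-V/def2-TZVP//B3LYP-D3(BJ)/def2-SVP in the gas phase on the substituted carbon at substituted carbon path, -97.1 kcal/mol, and that on the substituted carbon at unsubstituted carbon path, -97.6 kcal/mol, are about the same. Last, the barriers once more: the barrier in electronic energy above the separated molecules at B3LYP-D3(BJ)/def2-SVP in the gas phase on the substituted carbon at unsubstituted carbon path, 4.5 kcal/mol, is higher than that on the substituted carbon at substituted carbon path, 2.4 kcal/mol.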